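At the reactant end of the path stands `N#CC1(C#N)CN1c1ccc(Cl)cc1`, a molecule that contains a three-membered ring of one nitrogen and two carbons. The labelled reaction is `N#C[C:1]1(C#N)[CH2:6][N:5]1c1ccc(Cl)cc1>>N#C[C-:1](C#N)[N+:5](c1ccc(Cl)cc1)=[CH2:6]`. In this drawing, C1 is the ring carbon that carries two cyano groups, C6 is the ring methylene carbon, and N5 is the ring nitrogen, which carries a phenyl ring with chlorine in the para position. The step drawn here, read from left to right, is a ring opening of an aziridine to an azomethine ylide.

A comparison of the two sides, atom by atom, identifies the bonds that change. C1-C6 breaks, and N5-C6 rises to a double bond. C1 and N5 stay bonded on both sides of the arrow. Both cyano groups remain on C1, and C6 keeps its two hydrogens, so no atom moves from one group to another. On the right-hand side, N5 is the central atom of a chain that runs from C6 through N5 to C1. The drawing there places a formal positive charge on N5 and a formal negative charge on C1. Energies and the place of the transition state lie beyond what the drawing can say.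

For what comes next, the level is B3LYP-D3(BJ)/def2-SVP in the gas phase and the energies are given in electronic energy, unless something else is named; a barrier is counted from the minimum at the reactant end of the path. Bond orders are Wiberg bond orders in the IAO basis. The bond to look at is C1-C6, which joins the two ring carbons: 1% into the stretch of the path in which the bonds change, the electronic energy at B3LYP-D3(BJ)/def2-SVP in the gas phase stands at 8.6 kcal/mol above the minimum at the reactant end of the path; C1-C6 is 1.59 Å long (bond order 0.87).

Where does the transition state lie? The transition state comes at 63% of the stretch of the path in which the bonds change. How far have the bond changes come at that point? Judged by how far the bond changes have come, the transition state is central. And at which point is C1-C6 half changed? C1-C6 is half changed at 58% of the stretch of the path in which the bonds change. Does the path divide into stages? The path runs in one stage. How high is the barrier to this step? The step has a barrier in electronic energy above the minimum at the reactant end of the path at B3LYP-D3(BJ)/def2-SVP in the gas phase that comes to 24.5 kcal/mol, and beside it stands a barrier in electronic energy above the minimum at the reactant end of the path at ωB97M-V/def2-TZVP//B3LYP-D3(BJ)/def2-SVP in the gas phase that comes to 32.6 kcal/mol.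

The atoms to look at again are C1 and C6: 97% into the stretch of the path in which the bonds change, the electronic energy at B3LYP-D3(BJ)/def2-SVP in the gas phase stands at 20.3 kcal/mol above the minimum at the reactant end of the path; C1-C6 is 2.19 Å long (bond order 0.28). At 97% of that stretch the path is not yet at its end: the energy there lies 21.5 kcal/mol above the minimum at the product end of the path. The calculation gives a -1.2 kcal/mol reaction energy in electronic energy between the minima at the two ends of the path at B3LYP-D3(BJ)/def2-SVP in the gas phase. On the same geometries the more reliable ωB97M-V/def2-TZVP gives this step a reaction energy of +7.0 kcal/mol. In electronic energy the step is therefore uphill, not downhill.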